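`CC(C)/[CH:4]=[S+:1]/[O-:8].CC(C)[C:7]#[C:5]C`

Question: how far along its path does the saddle point of this step lie, and where does that place the step among the other steps of its class?

As drawn, one isopropyl group sits on C4 and another on C7, a methyl group sits on C5, and a hydrogen completes C4, in the reaction `CC(C)/[CH:4]=[S+:1]/[O-:8].CC(C)[C:7]#[C:5]C>>CC(C)[C@H:4]1[S:1][O:8][C:5](C)=[C:7]1C(C)C`. S1 carries C4 and O8 as its only neighbours, and O8 is a terminal atom bonded to S1 alone.

As drawn, from left to right, this step is a 1,3-dipolar cycloaddition of a sulfine (a thiocarbonyl oxide) to an alkyne.

The sulfine is `CC(C)/[CH:4]=[S+:1]/[O-:8]`. Its three reacting atoms form the chain C4, S1, O8, with a double bond from C4 to S1, a formal positive charge on S1 and a formal negative charge on O8. The alkyne is `C[C:5]#[C:7]C(C)C`. It is an unsymmetrical alkyne: the triple bond joins C7, the carbon with the isopropyl group, to C5, the carbon with the methyl group. Neither of these two carbons bears a hydrogen.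

The product is `C[C:5]1=[C:7](C(C)C)[C@@H:4](C(C)C)[S:1][O:8]1`. Two bonds form in this step. C4-C7 is a new bond between the two carbons that bear isopropyl groups. O8-C5 is a new bond from the terminal oxygen to the carbon that bears the methyl group. C4-S1 drops to a single bond. C7-C5, a triple bond in the alkyne, is drawn as a double bond in the product, and it still carries the methyl group at C5 and the isopropyl group at C7.

The formal charges on S1 and O8 are absent from the product as drawn. Every atom of the two molecules stays in the product, which is a five-membered ring running C4, S1, O8, C5, C7. C4 now has four different neighbours, namely hydrogen, the isopropyl group, S1 and C7, and the product is drawn with one configuration at that centre.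

At the saddle point the reacting atoms form a ring of five atoms: C4, S1, O8, C5 and C7.

A bond's progress is the share made of its change in Wiberg bond order from end to end of the path; the energies, electronic, in the gas phase, at B3LYP-D3(BJ)/def2-SVP, count from the complex of the two partners.

19.3 kcal/mol up to the saddle point, -54.9 kcal/mol from end to end of the path.

The saddle point in numbers: C4-C7 2.23 Å (bond order 0.35) and O8-C5 2.20 Å (bond order 0.27).

At the saddle point the two forming bonds have come 30% of their way on the mean; its class, 405 steps computed alike, has a median of 30%, with eight of ten from 28% to 31%: this step lies at that median.

These steps split at their median reaction energy, -57.5 kcal/mol: the more downhill half has its saddle points at a median of 29%, the other half at 30%: within a point of each other: in this class the two halves do not part; this step is of the less downhill half.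

Beside two other classes computed alike, from the most downhill on, each with its median reaction energy and the median of how far the bonds have come at its saddle points: this step's class, 405 steps: -57.5 kcal/mol, 30%; a 1,3-dipolar cycloaddition of a nitrone to an alkene, 415 steps: -20.9 kcal/mol, 39%; a loss of carbon monoxide from a pyrrole-2,3-dione to an imidoylketene, 49 steps: +39.7 kcal/mol, 75%.

A next step of this step's class has 2 points to allow for around the class's median: eight of ten or more of its steps keep within that. The def2-SVP basis is too small for the bonds of oxidised sulfur. On the same geometries the more reliable ωB97M-V/def2-TZVP gives this step a barrier of 26.5 kcal/mol and a reaction energy of -46.1 kcal/mol. At ωB97M-V/def2-TZVP the median reaction energy for this step's class would be about -50 kcal/mol in place of -57.5 kcal/mol. At ωB97M-V/def2-TZVP the median reaction energy for the loss of carbon monoxide from a pyrrole-2,3-dione to an imidoylketene would be about +31 kcal/mol in place of +39.7 kcal/mol.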